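What does "the barrier" of this step really mean, when one saddle point seems to carry so many different numbers?

Let us begin with the drawing, before any number. The reaction is `Cl[c:1]1o[cH:6][cH:2][cH:7]1.FC(F)[CH:5]=[O:3]>>FC(F)[C@@H:5]1[C@@H:6]2O[C@@:1](Cl)([CH:7]=[CH:2]2)[O:3]1`. A chlorine sits on C1 of the five-membered ring, right next to the ring oxygen, and C6 stands on the other side of that oxygen with a hydrogen on it. In the aldehyde, a difluoromethyl group sits on C5, the carbon that carries O3. Two bonds form, C6-C5 and C1-O3. C5-O3 drops to a single bond, C6-C2 and C7-C1 each drop to a single bond, and C2-C7 rises to a double bond.

The step drawn here, read from left to right, is a hetero-Diels-Alder reaction of a diene with a heterodienophile.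

From the structures the forecaster reasoned that the difluoromethyl group should make C5 a good electrophile. The aldehyde would then be a reasonably activated partner. This step would still have to disrupt the stabilization of the ring, and a carbonyl group should be a poorer partner than an alkene, so the forecaster expected these two costs to push the barrier up. For the end of the step, the forecaster reasoned that the lost ring stabilization and a weak new carbon-oxygen sigma bond should leave the adduct only marginally stable. The product was still expected to end below the separated molecules.

Before any energy, we need a convention. The setting, unless another is named: electronic energy, ωB97M-V/def2-TZVP//B3LYP-D3(BJ)/def2-SVP, the gas phase, with a barrier measured from the separated molecules.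

The calculation gives the step a barrier of 17.1 kcal/mol above the separated molecules, in electronic energy at ωB97M-V/def2-TZVP//B3LYP-D3(BJ)/def2-SVP in the gas phase. The blind forecast of 27.0 kcal/mol for the barrier in electronic energy above the separated molecules at ωB97M-V/def2-TZVP//B3LYP-D3(BJ)/def2-SVP in the gas phase came out 9.9 kcal/mol too high.

That is one number for this saddle point, so now we keep the structures and walk through the kinds of energy. Zero-point energy is the vibrational energy that a molecule keeps even at absolute zero. With it included, the step shows a barrier of 18.8 kcal/mol above the separated molecules, in electronic energy with zero-point energy at ωB97M-V/def2-TZVP//B3LYP-D3(BJ)/def2-SVP in the gas phase. Enthalpy comes next, with a barrier of 17.9 kcal/mol above the separated molecules, in enthalpy at ωB97M-V/def2-TZVP//B3LYP-D3(BJ)/def2-SVP in the gas phase. At B3LYP-D3(BJ)/def2-SVP in the gas phase, enthalpy in place of electronic energy moves the barrier, counted from the separated molecules, by 0.8 kcal/mol: the two values count as about the same.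

Free energy in its harmonic form brings a barrier of 32.4 kcal/mol above the separated molecules, in free energy (harmonic, 1 atm) at ωB97M-V/def2-TZVP//B3LYP-D3(BJ)/def2-SVP in the gas phase. At B3LYP-D3(BJ)/def2-SVP in the gas phase, free energy (harmonic, 1 atm) in place of electronic energy raises the barrier, counted from the separated molecules, by 15.3 kcal/mol. The treatment of the low modes enters next, with a barrier of 32.7 kcal/mol above the separated molecules, in free energy (low modes after Grimme, 1 atm) at ωB97M-V/def2-TZVP//B3LYP-D3(BJ)/def2-SVP in the gas phase. A change of standard state leads to a barrier of 30.5 kcal/mol above the separated molecules, in free energy (harmonic, 1 M) at ωB97M-V/def2-TZVP//B3LYP-D3(BJ)/def2-SVP in the gas phase. Making both changes leaves a barrier of 30.8 kcal/mol above the separated molecules, in free energy (low modes after Grimme, 1 M) at ωB97M-V/def2-TZVP//B3LYP-D3(BJ)/def2-SVP in the gas phase.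

Now return to electronic energy, hold the geometries still and change the method. One set of structures, the saddle point and the minima on both sides as optimised at B3LYP-D3(BJ)/def2-SVP, gives a barrier in electronic energy above the separated molecules in the gas phase of 14.7 kcal/mol at B3LYP-D3(BJ)/def2-SVP, 11.1 kcal/mol at PBE0-D3(BJ)/def2-SVP, 14.0 kcal/mol at PBE0-D3(BJ)/def2-TZVP and 17.1 kcal/mol at ωB97M-V/def2-TZVP. In electronic energy in the gas phase, the change from B3LYP-D3(BJ)/def2-SVP to PBE0-D3(BJ)/def2-SVP//B3LYP-D3(BJ)/def2-SVP lowers the barrier, counted from the separated molecules, by 3.6 kcal/mol. With the second basis set as well, in electronic energy in the gas phase, the change from B3LYP-D3(BJ)/def2-SVP to PBE0-D3(BJ)/def2-TZVP//B3LYP-D3(BJ)/def2-SVP moves the barrier, counted from the separated molecules, by 0.7 kcal/mol: the two values count as about the same.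

Last, let us see where the step leads. The path ends with a reaction energy of -2.8 kcal/mol between the minima at the two ends of the path, in electronic energy at ωB97M-V/def2-TZVP//B3LYP-D3(BJ)/def2-SVP in the gas phase. The geometry's own method yields a reaction energy of 3.7 kcal/mol between the minima at the two ends of the path, in electronic energy at B3LYP-D3(BJ)/def2-SVP in the gas phase. The step also carries a reaction energy of -7.2 kcal/mol between the separate, relaxed molecules of the two sides, in electronic energy at ωB97M-V/def2-TZVP//B3LYP-D3(BJ)/def2-SVP in the gas phase. The blind forecast of -3.0 kcal/mol for the reaction energy in electronic energy between the separate, relaxed molecules of the two sides at ωB97M-V/def2-TZVP//B3LYP-D3(BJ)/def2-SVP in the gas phase came out 4.2 kcal/mol too high.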